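`C[Si](C)(C)c1cc2[c:1]([C:4](=[O:3])[O-:8])[n:9][o:6][c:10]2cc1F`

How far has the ring opened by the time the carboxylate carbon C4 is leaving C1? The step as drawn is `C[Si](C)(C)c1cc2[c:1]([C:4](=[O:3])[O-:8])[n:9][o:6][c:10]2cc1F>>C[Si](C)(C)c1cc([C:1]#[N:9])[c:10]([O-:6])cc1F.[C:4](=[O:3])=[O:8]`. As drawn, from left to right, this step is a Kemp decarboxylation, in which a 1,2-benzisoxazole-3-carboxylate loses carbon dioxide as the N-O bond breaks, drawn as one step.

Read off the drawing, the reactant holds a five-membered ring fused to a six-membered ring, and the six-membered ring carries a trimethylsilyl group and a fluorine atom. The carboxylate group sits on C1, which is bonded to N9; N9 is bonded to O6, and O6 to C10. Two bonds must break, C4-C1 and N9-O6. In the drawn product, C1 and N9 make up a cyano group, O6 stands on C10 and bears the negative charge, and C4 departs with O3 and O8 as carbon dioxide. The formal charge thus passes from O8 to O6. Three questions stand open. Do the two breaking bonds keep pace, which has gone further at the saddle point, and does O6 take up charge on the way there?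

The optimised reactant has a C4-C1 distance of 1.53 Å at the reactant end of the path and an N9-O6 distance of 1.41 Å. The saddle point shows lengths of 1.79 Å for C4-C1 and 2.11 Å for N9-O6 at the transition state. For the extent of change, by bond order is meant the Wiberg bond order in the IAO basis, by charge the IAO charge, at B3LYP-D3(BJ)/ma-def2-SVP (with p functions on hydrogen). C4-C1 has made 43% of its change in bond order at the transition state, and N9-O6 has made 66% of its change in bond order. Along the path C4-C1 lags behind N9-O6. Along the path the bonds change in one stage. The transition state is central, and on average the two breaking bonds stand at 55% of their change in bond order at the transition state.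

What shape has the carbon dioxide unit taken at this point? The calculation has a bond order of 1.65 for O8-C4 and a bond order of 1.65 for C4-O3. The emerging cyano unit has a bond order of 2.12 for C1-N9. As for the charge, O6 carries -0.21 e on O6 at the reactant end of the path and then -0.51 e on O6 at the transition state.

How high is the climb to this structure? For the energies, here the level is ωB97M-V/def2-TZVP//B3LYP-D3(BJ)/ma-def2-SVP (with p functions on hydrogen) in a conductor-like polarizable continuum model of acetonitrile, energies are told in electronic energy and a barrier is measured from the minimum at the reactant end of the path, save where something else is named; the geometries were optimised in that medium too. The computed climb comes out as a 26.2 kcal/mol barrier in electronic energy above the minimum at the reactant end of the path at ωB97M-V/def2-TZVP//B3LYP-D3(BJ)/ma-def2-SVP (with p functions on hydrogen) in a conductor-like polarizable continuum model of acetonitrile. The step closes with a -28.0 kcal/mol reaction energy in electronic energy between the minima at the two ends of the path at ωB97M-V/def2-TZVP//B3LYP-D3(BJ)/ma-def2-SVP (with p functions on hydrogen) in a conductor-like polarizable continuum model of acetonitrile.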